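How far along its path does the saddle point of this step lie, and where does that position stand among steps of its class?

Begin at the reactant end of the path, where no bond has started to change and the two molecules stand as they are drawn on the left: `C/[N:3]=[N+:6](\C)[N-:1]C(=O)C(F)(F)F.CC[C:4]#[C:2]C>>CC[C:4]1=[C:2](C)[N:1](C(=O)C(F)(F)F)[N:6](C)[N:3]1C`. As drawn, from left to right, this step is a 1,3-dipolar cycloaddition of an azimine to an alkyne.

The azimine is a chain of three nitrogens, N3, N6 and N1. N3 bears a methyl group and is joined to N6 by a double bond. N6, in the middle of the chain, bears a second methyl group and a formal positive charge. N1 is joined to N6 by a single bond and carries the formal negative charge. On N1 sits a trifluoroacetyl group, so the neighbour of N1 is a carbonyl carbon, and that carbon in turn bears a trifluoromethyl group. The two ends of the chain thus carry different groups as drawn: a methyl group on N3, an acyl group on N1.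

The alkyne has its triple bond between C4 and C2. C4 bears an ethyl group, with a methylene carbon as its neighbour, and C2 bears a methyl group. None of the five reacting atoms bears a hydrogen.

Two bonds form: N3-C4 forms at one end of the chain, and N1-C2 forms at the other. N3-N6 drops to a single bond. C4-C2 goes from a triple bond to a double bond. Every atom of both molecules reappears in the product, and the formal charges on N6 and N1 are gone from its drawing.

The product is a ring of five atoms, made up of N1, N6, N3, C4 and C2, with its double bond between C4 and C2. The ethyl group remains on C4, the methyl group on C2 and the trifluoroacetyl group on N1, and N3 and N6 each keep their methyl groups.

At the saddle point the reacting atoms form a ring of five atoms. How far have N3-C4 and N1-C2 come at that point, and does that position go with the reaction energy?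

A bond's progress is the share made of its change in Wiberg bond order from end to end of the path; the energies, electronic, in the gas phase, at B3LYP-D3(BJ)/def2-SVP, count from the complex of the two partners. This step's barrier is 14.6 kcal/mol and its reaction energy -48.0 kcal/mol. At the saddle point N3-C4 measures 2.13 Å (bond order 0.35) and N1-C2 measures 2.21 Å (bond order 0.28). On the mean the two forming bonds have come 30% of their way at the saddle point; the 158 steps of its class computed alike show a median of 30%, eight of ten between 28% and 32%: this step lies inside that span. Cut in two at their median reaction energy, -51.5 kcal/mol, these steps stand so: the more downhill half has its saddle points at a median of 29%, the other half at 30%: within a point of each other: in this class the two halves do not part; this step is of the less downhill half. The 87 classes computed alike, cut in three by their median reaction energies: in the most downhill third (-107.9 kcal/mol to -31.5 kcal/mol) the classes' saddle points lie at a median of 27%, in the middle third at 39%, in the third at the uphill end (-9.5 kcal/mol to +39.7 kcal/mol) at 51%; this step's class, at -51.5 kcal/mol, is of the first third; for related steps textbooks know this direction, the more downhill the earlier the saddle point, as the Hammond postulate. Eight of ten or more of the steps of this step's class keep within 2 points of its median; allow for as much on a next step of the class.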